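`O=[N+]([O-])c1cccc([N:6]=[N+:7]=[N-:8])c1.FC(F)(F)[C:9]#[N:1]`

The bonds to be made are N6-C9 and N8-N1, in the reaction `O=[N+]([O-])c1cccc([N:6]=[N+:7]=[N-:8])c1.FC(F)(F)[C:9]#[N:1]>>O=[N+]([O-])c1cccc(-[n:6]2[n:7][n:8][n:1][c:9]2C(F)(F)F)c1`. The step drawn here, read from left to right, is a 1,3-dipolar cycloaddition of an organic azide to a cyano group.

Which molecules meet? The azide is a benzene ring with a nitro group and, meta to it, an azide group. Its chain runs from N6, bonded to the ring carbon, through N7, with a formal positive charge, to the terminal N8, with a formal negative charge. The partner is trifluoroacetonitrile, in which the cyano carbon C9 carries a trifluoromethyl group and is triple-bonded to N1.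

Which bond is to be broken? As drawn, none: no atom leaves its partner. C9-N1 is a triple bond in the cyano group and a ring bond in the product, and N6-N7 and N7-N8 are double bonds in the azide and ring bonds in the product.

Where do the new bonds lead? The two ends of the azide chain join the two atoms of the cyano group, N6 to C9 and N8 to N1. The product is a tetrazole, a five-membered ring of four nitrogens and one carbon.

What stands at the reacting atoms in the product? N6 carries the nitrophenyl ring, bonded through the carbon that held the azide group, and C9 carries the trifluoromethyl group. N8 and N1 carry no substituent. N7 and N8 carry no formal charge in the product.

Every barrier is taken from the separated molecules; barriers are told in electronic energy, at B3LYP-D3(BJ)/def2-SVP; no structure was relaxed in a solvent model: each such model acts on the gas-phase geometries as they are. From a conductor-like polarizable continuum model of acetonitrile to the SMD (solvation model based on density) continuum model of acetonitrile this step's barrier goes from 16.9 kcal/mol to 15.4 kcal/mol; that makes a shift of -1.5 kcal/mol. In the class as counted, 31 steps, the median shift of the barrier is -1.6 kcal/mol; eight of ten lie between -1.9 kcal/mol and -1.2 kcal/mol; this step, itself counted, lies within that span. For a further step that belongs to this class, the barrier in the conductor-like model of acetonitrile less 1.6 kcal/mol serves as the estimate of the one in the SMD model of acetonitrile, the margin being 0.4 kcal/mol, the farthest that the span runs from its median; the margin tells how well the one model's barrier can stand in for the other's, nothing on either model's accuracy. Taking this step as the case, 16.9 kcal/mol less 1.6 kcal/mol is 15.3 kcal/mol, and the calculation in the SMD model of acetonitrile has 15.4 kcal/mol, and that leaves 0.1 kcal/mol, inside the margin; the barrier in the conductor-like model of acetonitrile, left as it is, lies 1.5 kcal/mol from the value computed in the SMD model of acetonitrile.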